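Let us begin with what the forecaster could see, and what it could not. It had the two drawn structures, `C=C(N)C(N)=C(N)N` going to `C=C(N)C(N)(N)[C-]=[NH2+]`, the list of bonds that change, and the level and medium. It saw no number from the calculation.

We can read the same drawing ourselves, with labels: `C=[C:3](N)[C:6](=[C:1](N)N)[NH2:9]>>C=[C:3](N)[C:1](N)(N)[C-:6]=[NH2+:9]`. C3 bears an amino group and a terminal methylene, and it starts out attached to C6. C6 bears the amino nitrogen N9 and is drawn with a double bond to C1, which bears two amino groups. In the step, C1-C3 forms and C6-C3 breaks. C3 therefore migrates from one carbon to its neighbour, and the three reacting carbons make a ring of three atoms at the saddle point. In the product C1 is saturated, with four single bonds. C6 is left with two neighbours, drawn with a negative charge beside a positively charged N9, and C6-N9 goes from a single to a double bond.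

Now the forecast. The forecaster reasoned that giving up a conjugated alkene for a divalent carbon should cost a great deal of energy. It thought that only the amino group on C6 would soften that loss, and that the two amino groups on C1 would offer no help in the product. The step should therefore be strongly uphill, and the forecaster expected the transition state to look like the product. It reasoned that the divalent character would develop only once C3 had almost arrived at C1. The forming bond should then be closer to its final length than the breaking bond to its initial one, so the forecaster expected a late transition state. The barrier, it argued, should lie somewhat above the reaction energy.

What does the calculation give? We take geometry before energy. The migrating carbon starts with C6-C3 at 1.46 Å at the reactant end of the path. The saddle point has C1-C3 at 1.80 Å and C6-C3 at 1.83 Å at the transition state, and the new bond ends with C1-C3 at 1.54 Å at the product end of the path. To ask how far each bond has come we need a convention: the bond orders are of Wiberg's kind, in the IAO basis and the charges are IAO charges, at B3LYP-D3(BJ)/def2-SVP. On that scale C1-C3 has made 57% of its change in bond order at the transition state, and C6-C3 has made 58% of its change in bond order. The calculation also gives a synchronicity of 0.99 at the transition state.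

Now we need energies, and here too a convention: energies are given in electronic energy at ωB97M-V/def2-TZVP//B3LYP-D3(BJ)/def2-SVP in the gas phase, unless something else is named, and a barrier is counted from the minimum at the reactant end of the path. The calculation gives a barrier of 66.2 kcal/mol in electronic energy above the minimum at the reactant end of the path at ωB97M-V/def2-TZVP//B3LYP-D3(BJ)/def2-SVP in the gas phase. For the whole step it gives a reaction energy of 37.5 kcal/mol in electronic energy between the minima at the two ends of the path at ωB97M-V/def2-TZVP//B3LYP-D3(BJ)/def2-SVP in the gas phase.

We can now go through the guesses one at a time. On the height of the climb, the blind forecast of 62.0 kcal/mol for the barrier in electronic energy above the minimum at the reactant end of the path at ωB97M-V/def2-TZVP//B3LYP-D3(BJ)/def2-SVP in the gas phase came out 4.2 kcal/mol too low. On where the saddle point sits along the path, the blind forecast that the transition state would be late does not hold: this is a central transition state. On the forming bond, the blind forecast of 1.78 Å for C1-C3 at the transition state came out 0.02 Å too short, which counts as a hit. On the breaking bond, the forecast of 2.10 Å for C6-C3 came out 0.27 Å too long.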